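`Br[C:8]#[N+:7][O-:3].COC(=O)c1cccc(/[CH:2]=[N:4]/C)c1`

Reading the drawing as a chemist at the hood, I start with what sits on the atoms that react: a bromine on C8, a methyl group on N4, and on C2 one hydrogen and a benzene ring that carries a methyl ester group meta to C2. The reaction as drawn is `Br[C:8]#[N+:7][O-:3].COC(=O)c1cccc(/[CH:2]=[N:4]/C)c1>>COC(=O)c1cccc([C@H:2]2[O:3][N:7]=[C:8](Br)[N:4]2C)c1`. The step drawn here, read from left to right, is a 1,3-dipolar cycloaddition of a nitrile oxide to an imine. One partner, `[O-:3][N+:7]#[C:8]Br`, is a chain of four atoms: bromine, C8, N7, O3. C8 is triple-bonded to N7, N7 carries the formal positive charge, and O3, singly bonded to N7, carries the formal negative charge. The other partner, `C/[N:4]=[CH:2]/c1cccc(C(=O)OC)c1`, is the imine, with C2 double-bonded to N4. The product side is a single molecule, `COC(=O)c1cccc([C@H:2]2[O:3][N:7]=[C:8](Br)[N:4]2C)c1`, with no formal charges, built on a five-membered ring that runs C2, O3, N7, C8, N4 and back to C2. Two bonds form: C8-N4 joins the imine nitrogen to the nitrile oxide carbon, and O3-C2 joins the nitrile oxide oxygen to the imine carbon. N4-C2 drops to a single bond. C8-N7 is drawn triple in the reactant and double in the ring. No bond breaks outright, and no atom leaves its partner. In the product, N4 has three single bonds, to the methyl group, C2 and C8. C2 now bears four different groups, O3, N4, the hydrogen and the benzene ring, and it is drawn with one defined configuration.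

A reaction energy is the difference between the separate, relaxed molecules of the two sides; the energies are electronic, in the gas phase; both levels are run on one set of geometries, from B3LYP-D3(BJ)/def2-SVP. This step's reaction energy is -35.5 kcal/mol at B3LYP/def2-SVP and -43.0 kcal/mol at B3LYP-D3(BJ)/def2-SVP: a shift of -7.5 kcal/mol. Among the 77 steps counted for this class, the shift has its median at -7.3 kcal/mol; -8.3 kcal/mol to -5.7 kcal/mol holds eight of ten; this step is among those counted and lies inside that span. For a further step of this class, the class's rule gives that step's reaction energy at B3LYP-D3(BJ)/def2-SVP as the one at B3LYP/def2-SVP less 7.3 kcal/mol, usually to within 1.6 kcal/mol (how far that span reaches from its median); it is the shift's spread that the margin measures: how near either level comes to the true value is another matter. On this step: -35.5 kcal/mol less 7.3 kcal/mol gives -42.8 kcal/mol; at B3LYP-D3(BJ)/def2-SVP the calculation gives -43.0 kcal/mol, a gap of 0.2 kcal/mol, inside the margin; the rule aside, 7.5 kcal/mol separates the value at B3LYP/def2-SVP from the value at B3LYP-D3(BJ)/def2-SVP.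

How often such an estimate holds was counted on some computed cases of the class; for further cases it may hold less often.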